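`C[C:8](C)(c1ccccc1Cl)[C:9](=[O:1])[N-:4][Cl:3]`

Three bonds have to be made or broken in this case: C8-N4 forms, whereas C8-C9 and N4-Cl3 break. As drawn, the reaction is `C[C:8](C)(c1ccccc1Cl)[C:9](=[O:1])[N-:4][Cl:3]>>C[C:8](C)(c1ccccc1Cl)[N:4]=[C:9]=[O:1].[Cl-:3]`. As drawn, from left to right, this step is a Hofmann rearrangement of an N-haloamide anion to an isocyanate and a halide ion.

In the reactant, N4 carries the formal negative charge and is bonded to two atoms, the carbonyl carbon C9 and Cl3. C9 has a double bond to O1 and a single bond to C8. C8 holds two methyl groups, a six-membered carbon ring with a chlorine on the ring carbon next to the point of attachment, and C9. In the product, C8 keeps its two methyl groups and its ring and is bonded to N4 in place of C9. C9-N4 rises to a double bond, and C9 then has a double bond to each of N4 and O1. The formal negative charge that stood on N4 stands on Cl3 in the free ion.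

What the drawing leaves open is how the changes are spaced along the path and what they cost. For what follows, energies are given in electronic energy at B3LYP-D3(BJ)/ma-def2-SVP (with p functions on hydrogen) in a conductor-like polarizable continuum model of water and a barrier is counted from the minimum at the reactant end of the path, unless something else is named; the geometries were optimised in that medium too. Bond orders are Wiberg bond orders in the IAO basis and charges are IAO charges.

On the path, the atoms to watch are C8, C9, N4 and Cl3. The point at 25% of the stretch of the path in which the bonds change has an electronic energy at B3LYP-D3(BJ)/ma-def2-SVP (with p functions on hydrogen) in a conductor-like polarizable continuum model of water of 13.2 kcal/mol above the minimum at the reactant end of the path, with 2.29 Å for C8-N4 (bond order 0.13), 1.75 Å for C8-C9 (0.64), 2.28 Å for N4-Cl3 (0.52).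

Where does the transition state lie on the passage of C8 from C9 to N4? 32% of the stretch of the path in which the bonds change lies before the transition state. The bond orders at C8, C9, N4 and Cl3 give a second reading. The three forming and breaking bonds have made 42% of their change in bond order at the transition state, on average: by that measure (under 40% early, over 60% late) it is central; where it lies on the way, in per cent of the stretch, is another measure.

How high is the barrier that C8 meets on its way from C9 to N4? The calculation gives a barrier that comes to 14.3 kcal/mol above the minimum at the reactant end of the path, in electronic energy at B3LYP-D3(BJ)/ma-def2-SVP (with p functions on hydrogen) in a conductor-like polarizable continuum model of water. Beside it the calculation places a barrier that comes to 23.3 kcal/mol above the minimum at the reactant end of the path, in electronic energy at ωB97M-V/def2-TZVP//B3LYP-D3(BJ)/ma-def2-SVP (with p functions on hydrogen) in a conductor-like polarizable continuum model of water. For the passage of C8 from C9 to N4, the path has a single stage.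

Do C8-N4, C8-C9 and N4-Cl3 change together or one after the other? Along the path N4-Cl3 changes before C8-N4, and along the path C8-C9 changes before C8-N4. Along the same stretch, N4-Cl3 is half changed at 27% of the stretch of the path in which the bonds change, and C8-N4 is half changed at 61% of that stretch.

Which bond has come furthest at the transition state? At the transition state, N4-Cl3 is further along than C8-N4, and at the transition state, N4-Cl3 is further along than C8-C9.

The bond to look at now is C8-N4, with C8-C9 and N4-Cl3 beside it. The point at 74% of the stretch of the path in which the bonds change has an electronic energy at B3LYP-D3(BJ)/ma-def2-SVP (with p functions on hydrogen) in a conductor-like polarizable continuum model of water of 12.4 kcal/mol below the minimum at the reactant end of the path, with 1.83 Å for C8-N4 (bond order 0.62), 2.19 Å for C8-C9 (0.11), 2.89 Å for N4-Cl3 (0.01).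

The path goes on beyond the point at 74% of that stretch: the energy there is still 34.3 kcal/mol above the minimum at the product end of the path. The step has a reaction energy that comes to -46.7 kcal/mol between the minima at the two ends of the path, in electronic energy at B3LYP-D3(BJ)/ma-def2-SVP (with p functions on hydrogen) in a conductor-like polarizable continuum model of water. B3LYP-D3(BJ)/ma-def2-SVP puts this step's reaction energy too low: on the same geometries ωB97M-V/def2-TZVP gives -38.4 kcal/mol.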